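You asked how high the barrier for this loss of dinitrogen is, and which of the several numbers on offer deserves that name.

Start with `CN(C)[C@H]1C[C@H:3]2[CH:7]=[N:1][C@:9]1(C)[N:4]=[N:5]2` as drawn. C9 carries a methyl group, and the ring carbon next to C9 carries the dimethylamino group. That carbon reaches C3 through a methylene group, and C3 itself carries a hydrogen. C3 and C9 are the two bridgeheads, joined by the azo bridge N4-N5, by the imine bridge C7-N1 and by that saturated bridge. Two bonds break, C9-N4 and N5-C3, and N4 and N5 leave as dinitrogen. C9-N1 and C3-C7 rise to double bonds, N4-N5 rises to a triple bond, and C7-N1 drops to a single bond.

From these structures the forecaster pictured a retro-cycloaddition. It reasoned that the two bonds to the bridgeheads would have to stretch together, so the cage should resist losing nitrogen. Conjugation developing in the opening ring should ease that resistance somewhat. For the whole step it expected a strongly downhill reaction, since a very stable nitrogen molecule would form and a conjugated azadiene would result.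

Now for numbers, where energies are given in electronic energy at ωB97M-V/def2-TZVP//B3LYP-D3(BJ)/def2-SVP in the gas phase, unless something else is named, and a barrier is counted from the reactant at its lowest located minimum. For this saddle point the calculation gives a 9.7 kcal/mol barrier in electronic energy above the reactant at its lowest located minimum at ωB97M-V/def2-TZVP//B3LYP-D3(BJ)/def2-SVP in the gas phase. The blind forecast of 32.0 kcal/mol for the barrier in electronic energy above the reactant at its lowest located minimum at ωB97M-V/def2-TZVP//B3LYP-D3(BJ)/def2-SVP in the gas phase was 22.3 kcal/mol too high.

That is the bare electronic figure, and other kinds of energy stand beside it for the same saddle point. With zero-point energy included, the saddle point carries a 7.9 kcal/mol barrier in electronic energy with zero-point energy above the reactant at its lowest located minimum at ωB97M-V/def2-TZVP//B3LYP-D3(BJ)/def2-SVP in the gas phase. Enthalpy comes next, with an 8.1 kcal/mol barrier in enthalpy above the reactant at its lowest located minimum at ωB97M-V/def2-TZVP//B3LYP-D3(BJ)/def2-SVP in the gas phase. The harmonic treatment of free energy yields a 7.6 kcal/mol barrier in free energy (harmonic, 1 atm) above the reactant at its lowest located minimum at ωB97M-V/def2-TZVP//B3LYP-D3(BJ)/def2-SVP in the gas phase. Treating the low modes after Grimme, the calculation arrives at a 7.6 kcal/mol barrier in free energy (low modes after Grimme, 1 atm) above the reactant at its lowest located minimum at ωB97M-V/def2-TZVP//B3LYP-D3(BJ)/def2-SVP in the gas phase.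

A standard state is the reference to which a free energy is referred: a fixed molarity for dissolved species, a fixed pressure for a gas. On the molar standard state, the same treatment of the low modes gives a 7.6 kcal/mol barrier in free energy (low modes after Grimme, 1 M) above the reactant at its lowest located minimum at ωB97M-V/def2-TZVP//B3LYP-D3(BJ)/def2-SVP in the gas phase.

Last comes the energy of the whole step, from `CN(C)[C@H]1C[C@H]2C=N[C@]1(C)N=N2` to the two products, for which the calculation finds a reaction energy in electronic energy between the separate, relaxed molecules of the two sides at ωB97M-V/def2-TZVP//B3LYP-D3(BJ)/def2-SVP in the gas phase that comes to -34.9 kcal/mol. The blind forecast of -42.0 kcal/mol for the reaction energy in electronic energy between the separate, relaxed molecules of the two sides at ωB97M-V/def2-TZVP//B3LYP-D3(BJ)/def2-SVP in the gas phase was 7.1 kcal/mol too low.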